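The reaction is drawn as `C[CH2:5][OH:1].CCC[C:9](C1CC1)=[O:8]>>C[CH:5]=[O:1].CCC[C@@H:9](C1CC1)[OH:8]`. In the alcohol, C5 carries a methyl group, the hydroxyl oxygen O1 and the hydrogen H5, and H1 sits on O1. In the ketone, C9 carries a propyl chain and a cyclopropyl ring, and it is double bonded to O8.

The step drawn here, read from left to right, is an uncatalysed transfer of two hydrogens from an alcohol to a carbonyl group.

The bonds H5-C5 and O1-H1 break, while H5-C9 and H1-O8 form. C5-O1 rises to a double bond, and C9-O8 drops to a single bond. The products are `CC=O` and `CCC[C@H](O)C1CC1`.

From the structures alone one would expect a costly step. The forecaster reasoned that no metal, strong acid or strong base stood by to polarise the carbonyl group or to steady the negative charge on O1. It reasoned that H5 would have to cross between two carbons held together by no bond, and that the transition structure should carry considerable charge separation. The propyl chain and the cyclopropyl ring on C9 should push the incoming alcohol away, and the forecaster thought the cyclopropyl ring would make C9 less electrophilic. For the overall energy, the forecaster argued that reducing a ketone should release less energy than reducing an aldehyde, because two alkyl groups should stabilise a carbonyl group more than one does. It expected the exchange to be slightly uphill, and it thought the cyclopropyl group would nudge the balance further that way.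

Here the level is ωB97M-V/def2-TZVP//B3LYP-D3(BJ)/def2-SVP in the gas phase, energies are told in electronic energy and a barrier is measured from the separated molecules, save where something else is named. The calculation finds a 31.1 kcal/mol barrier above the separated molecules, in electronic energy at ωB97M-V/def2-TZVP//B3LYP-D3(BJ)/def2-SVP in the gas phase. On the height of the climb, the blind forecast of 45.0 kcal/mol for the barrier in electronic energy above the separated molecules at ωB97M-V/def2-TZVP//B3LYP-D3(BJ)/def2-SVP in the gas phase came out 13.9 kcal/mol too high.

The same saddle point also carries a 37.7 kcal/mol barrier above the complex of the two partners, in electronic energy at ωB97M-V/def2-TZVP//B3LYP-D3(BJ)/def2-SVP in the gas phase. For the gap between the two starting points, counted from the complex of the two partners the barrier in electronic energy at B3LYP-D3(BJ)/def2-SVP in the gas phase is 11.0 kcal/mol higher than counted from the separated molecules. The depth of the complex is no sharp number here: in a double-zeta basis close partners borrow each other's basis functions, and that lowers both the complex and the transition state by a few kcal/mol against the separated molecules.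

Now keep the geometries and change the method. Side by side, the barrier in electronic energy above the separated molecules in the gas phase, always with the saddle point and the minima on both sides as optimised at B3LYP-D3(BJ)/def2-SVP, comes to 22.4 kcal/mol at B3LYP-D3(BJ)/def2-SVP, 27.7 kcal/mol at B3LYP-D3(BJ)/def2-TZVP, 30.0 kcal/mol at M06-2X/def2-TZVP, 30.0 kcal/mol at ωB97X-D/def2-TZVP and 31.1 kcal/mol at ωB97M-V/def2-TZVP. Step by step, going from B3LYP-D3(BJ)/def2-SVP to B3LYP-D3(BJ)/def2-TZVP//B3LYP-D3(BJ)/def2-SVP, in electronic energy in the gas phase, raises the barrier, counted from the separated molecules, by 5.3 kcal/mol. Likewise, going from B3LYP-D3(BJ)/def2-SVP to M06-2X/def2-TZVP//B3LYP-D3(BJ)/def2-SVP, in electronic energy in the gas phase, raises the barrier, counted from the separated molecules, by 7.6 kcal/mol. In the same way, going from B3LYP-D3(BJ)/def2-SVP to ωB97X-D/def2-TZVP//B3LYP-D3(BJ)/def2-SVP, in electronic energy in the gas phase, raises the barrier, counted from the separated molecules, by 7.6 kcal/mol.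

The solvent comes next. For acetonitrile, going from the gas phase to a conductor-like polarizable continuum model of acetonitrile at B3LYP-D3(BJ)/def2-SVP, in electronic energy, raises the barrier, counted from the separated molecules, by 2.5 kcal/mol, and going from the gas phase to the SMD (solvation model based on density) continuum model of acetonitrile at B3LYP-D3(BJ)/def2-SVP, in electronic energy, raises the barrier, counted from the separated molecules, by 2.1 kcal/mol. For toluene, going from the gas phase to a conductor-like polarizable continuum model of toluene at B3LYP-D3(BJ)/def2-SVP, in electronic energy, raises the barrier, counted from the separated molecules, by 1.5 kcal/mol, and going from the gas phase to the SMD (solvation model based on density) continuum model of toluene at B3LYP-D3(BJ)/def2-SVP, in electronic energy, raises the barrier, counted from the separated molecules, by 1.5 kcal/mol.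

Where the step leads comes last. The step has a 5.6 kcal/mol reaction energy between the separate, relaxed molecules of the two sides, in electronic energy at ωB97M-V/def2-TZVP//B3LYP-D3(BJ)/def2-SVP in the gas phase. The blind forecast of 5.0 kcal/mol for the reaction energy in electronic energy between the separate, relaxed molecules of the two sides at ωB97M-V/def2-TZVP//B3LYP-D3(BJ)/def2-SVP in the gas phase came out 0.6 kcal/mol too low, which counts as a hit. The path has a 6.7 kcal/mol reaction energy between the minima at the two ends of the path, in electronic energy at ωB97M-V/def2-TZVP//B3LYP-D3(BJ)/def2-SVP in the gas phase. The path also shows a 7.1 kcal/mol reaction energy between the minima at the two ends of the path, in electronic energy at B3LYP-D3(BJ)/def2-SVP in the gas phase.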